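What is the barrier of the step `C/[N+:2]([O-:6])=[CH:8]/c1ccc(Cl)cc1.C1CC1[C:9]#[CH:3]>>C[N:2]1[O:6][C:9](C2CC2)=[CH:3][C@H:8]1c1ccc(Cl)cc1`, and how does its number change with the kind of energy quoted?

In the first reactant, N2 carries a positive charge, a methyl group and O6, which bears the negative charge. C8 is doubly bonded to N2 and bears one hydrogen and a para-chlorophenyl ring. In the second reactant, C3 is the terminal alkyne carbon with one hydrogen, and C9 bears a cyclopropyl group.

As drawn, from left to right, this step is a 1,3-dipolar cycloaddition of a nitrone to an alkyne.

As drawn, C8-C3 forms, O6-C9 forms and C8-N2 drops to a single bond. The product holds a ring of five atoms, N2, O6, C9, C3 and C8, with a double bond between C9 and C3.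

From these structures the forecaster expected both new bonds to form in one transition state of little polarity. It reasoned that bending the linear alkyne and pyramidalizing the nitrone would carry a distortion cost. The forecaster thought that the aryl conjugation and the lost nitrone delocalization would keep the barrier from being lower. For the reaction energy, the forecaster reasoned that trading one alkyne pi bond and the nitrone carbon-nitrogen pi bond for two new sigma bonds would be strongly downhill.

To fix the terms, the level is ωB97M-V/def2-TZVP//B3LYP-D3(BJ)/def2-SVP in the gas phase, the energies are given in electronic energy and a barrier is counted from the separated molecules, unless something else is named. The calculation finds a 15.1 kcal/mol barrier in electronic energy above the separated molecules at ωB97M-V/def2-TZVP//B3LYP-D3(BJ)/def2-SVP in the gas phase. The blind forecast of 16.0 kcal/mol for the barrier in electronic energy above the separated molecules at ωB97M-V/def2-TZVP//B3LYP-D3(BJ)/def2-SVP in the gas phase was 0.9 kcal/mol too high, which counts as a hit.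

Zero-point energy is the first correction, and with it the saddle point stands at a 15.8 kcal/mol barrier in electronic energy with zero-point energy above the separated molecules at ωB97M-V/def2-TZVP//B3LYP-D3(BJ)/def2-SVP in the gas phase. Going from electronic energy to electronic energy with zero-point energy at B3LYP-D3(BJ)/def2-SVP in the gas phase moves the barrier, counted from the separated molecules, by 0.7 kcal/mol: the two values count as about the same. Enthalpy comes next, with a 15.5 kcal/mol barrier in enthalpy above the separated molecules at ωB97M-V/def2-TZVP//B3LYP-D3(BJ)/def2-SVP in the gas phase.

The free energy of activation is the free-energy difference between the transition state and the starting molecules, the quantity that governs the rate.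

Here the step has a 28.2 kcal/mol barrier in free energy (harmonic, 1 atm) above the separated molecules at ωB97M-V/def2-TZVP//B3LYP-D3(BJ)/def2-SVP in the gas phase. A different treatment of the low modes leads to a 29.3 kcal/mol barrier in free energy (low modes after Grimme, 1 atm) above the separated molecules at ωB97M-V/def2-TZVP//B3LYP-D3(BJ)/def2-SVP in the gas phase. Changing the standard state leads to a 26.3 kcal/mol barrier in free energy (harmonic, 1 M) above the separated molecules at ωB97M-V/def2-TZVP//B3LYP-D3(BJ)/def2-SVP in the gas phase. The same change on the other treatment leads to a 27.4 kcal/mol barrier in free energy (low modes after Grimme, 1 M) above the separated molecules at ωB97M-V/def2-TZVP//B3LYP-D3(BJ)/def2-SVP in the gas phase.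

The step has a -40.3 kcal/mol reaction energy in electronic energy between the minima at the two ends of the path at ωB97M-V/def2-TZVP//B3LYP-D3(BJ)/def2-SVP in the gas phase. The path also carries a -34.2 kcal/mol reaction energy in electronic energy between the minima at the two ends of the path at B3LYP-D3(BJ)/def2-SVP in the gas phase. The molecules show a -47.0 kcal/mol reaction energy in electronic energy between the separate, relaxed molecules of the two sides at ωB97M-V/def2-TZVP//B3LYP-D3(BJ)/def2-SVP in the gas phase. The blind forecast of -36.0 kcal/mol for the reaction energy in electronic energy between the separate, relaxed molecules of the two sides at ωB97M-V/def2-TZVP//B3LYP-D3(BJ)/def2-SVP in the gas phase was 11.0 kcal/mol too high.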